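`C/[CH:2]=[C:3](\C)[C:7](=O)[O:5]N`

Student: How high is the barrier of this one-molecule step, how far does it depend on the kind of calculation, and what should I allow for on a next step of its kind?

Tutor: The bond C2-O5 has to form and the bond C7-O5 has to break in `C/[CH:2]=[C:3](\C)[C:7](=O)[O:5]N>>C[CH:2]([O:5]N)[C:3](C)=[C:7]=O`. A carbon-oxygen bond forms, a carbon-oxygen bond breaks, a carbon-carbon single bond becomes a double bond and a carbon-carbon double bond becomes a single bond: this step and the other members of its class, steps that start from one molecule, taken from two public data sets and computed anew, share this pattern of bonds. Membership goes by the changing bonds and by which of them share an atom, not by what else the molecule bears; the largest member has 10 non-hydrogen atoms.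

Take the reactant `C/[CH:2]=[C:3](\C)[C:7](=O)[O:5]N` along its chain of reacting atoms. C2 carries a methyl group and a hydrogen and is doubly bonded to C3. C3 carries the second methyl group and is singly bonded to C7. C7 is a carbonyl carbon, and its single bond goes to O5. O5 is bonded in turn to the nitrogen of an amino group.

In the step, O5 passes from C7 to C2 and takes the amino group with it. At the saddle point, C2, C3, C7 and O5 make up a ring of four atoms. C3-C2 drops to a single bond, and C7-C3 rises to a double bond. The product `C[C:3](=[C:7]=O)[CH:2](C)[O:5]N` is a ketene: C7 now has double bonds to C3 and to its carbonyl oxygen, and C2 bears the oxygen of the amino-oxy group beside its methyl group and hydrogen.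

On geometries from B3LYP-D3(BJ)/def2-SVP throughout: electronic energies in the gas phase, with barriers from the minimum at the reactant end of the path. The barrier of this step: 53.2 kcal/mol at B3LYP-D3(BJ)/def2-SVP; 56.2 kcal/mol at ωB97M-V/def2-TZVP; the move, +3.0 kcal/mol. Of its class 302 steps are computed alike: for them that move has a median of +0.7 kcal/mol, and eight of ten lie between -1.5 kcal/mol and +4.4 kcal/mol: this step lies inside that span. The class's median move, +0.7 kcal/mol, is smaller than the allowance, so it is the allowance that counts; for a next step of this class computed alike, add the class's median to its barrier at B3LYP-D3(BJ)/def2-SVP and allow 3.7 kcal/mol either way for the barrier at ωB97M-V/def2-TZVP: it held in eight of ten or more of these steps. This step's own barriers, 53.2 kcal/mol at B3LYP-D3(BJ)/def2-SVP and 56.2 kcal/mol at ωB97M-V/def2-TZVP, differ by 3.0 kcal/mol; the sum with the median, 53.9 kcal/mol, is 2.3 kcal/mol off, within the allowance. The 302 steps counted include this step.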